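In the nitrile imine `[CH:9]#[N+:4][NH-:5]`, the terminal carbon C9 carries one hydrogen and is triply bonded to N4, which bears the formal positive charge; the terminal nitrogen N5 carries one hydrogen and the formal negative charge. The partner, `Fc1cc(F)cc([C:2]#[N:3])c1`, is a benzonitrile: the cyano carbon C2 stands directly on a benzene ring, with two fluorine atoms on the positions meta to it, and N3 is the cyano nitrogen at the end of the triple bond, with no substituent on it. The two ends of the chain C9, N4, N5 add across the cyano group in one step: C9 attaches to N3 as the new bond C9-N3 forms, and N5 attaches to C2 as the new bond N5-C2 forms. The triple bonds C9-N4 and N3-C2 give way to bonds of the new ring. The product `Fc1cc(F)cc(-[c:2]2[nH:5][n:4][cH:9][n:3]2)c1` holds a five-membered ring of three nitrogen and two carbon atoms, in which C2 now bears the difluorophenyl group, while N5 and C9 each bear one hydrogen and N3 and N4 bear none.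

55 reactions that we have computed ourselves make up a card (a summary in numbers, counted over reactions of one class) of this reaction's class: each is, as drawn, a 1,3-dipolar cycloaddition of a nitrile imine to a nitrile; without exception they pair a nitrile imine with a nitrile whose cyano group stands on a saturated carbon or an aromatic ring, a cyanoformate ester, a carbamoyl cyanide, a sulfonyl cyanide, or an N,N-disubstituted cyanamide. The setting: electronic energy, ωB97M-V/def2-TZVP//B3LYP-D3(BJ)/def2-SVP, the gas phase; a barrier is measured from the separated molecules. Eight of ten barriers of the card lie between 2.1 kcal/mol and 8.5 kcal/mol; the median is 5.7 kcal/mol. The card checks itself: one member is left out and estimated by the median of the rest, and so each in turn; the mean miss is 2.3 kcal/mol, and 47% of the members are met within two kcal/mol. The other members' median gives this reaction 5.6 kcal/mol. Calculated, this reaction's barrier is 8.5 kcal/mol. Among the card's barriers this one lies at the upper edge of the span that holds eight of ten, within 0.1 kcal/mol of that end. 2.9 kcal/mol too low: so the estimate came out, a miss larger than the card's mean error of 2.3 kcal/mol. At the saddle point, for C9-N3 eight of ten of the card's reactions have 1.96 Å to 2.38 Å, the card estimates 2.11 Å, and the calculation gives 2.09 Å; for N5-C2 eight of ten of the card's reactions have 2.14 Å to 2.70 Å, the card estimates 2.34 Å, and the calculation gives 2.35 Å. Which of the two forming bonds is the longer, the estimate has right: N5-C2.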